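Read from `COC(=O)[c:7]1[n:1][n:3][cH:5][n:11][n:6]1.C[C:10]#[C:8]CO>>COC(=O)[C@:7]12[N:1]=[N:3][C@H:5]([N:11]=[N:6]1)[C:8](CO)=[C:10]2C`, two bonds have to be made, C7-C10 and C5-C8, and the bonds that give way are the triple bond C10-C8 and the carbon-nitrogen bonds of the ring, each of which loses bond order while its two atoms stay joined.

As drawn, from left to right, this step is a Diels-Alder reaction of an azine with an alkyne.

The left side holds two molecules. The first, `COC(=O)[c:7]1[n:1][n:3][cH:5][n:11][n:6]1`, is a six-membered ring of four nitrogen atoms and two carbon atoms. C7 and C5 stand across the ring from one another, with the pair N1 and N3 on one side and the pair N6 and N11 on the other. C7 carries the methyl ester group and C5 carries a hydrogen. The second, `C[C:10]#[C:8]CO`, is a chain of four carbons with its triple bond in the middle, between C10, which carries a methyl group, and C8, which carries a hydroxymethyl group. The right side holds one molecule, `COC(=O)[C@:7]12[N:1]=[N:3][C@H:5]([N:11]=[N:6]1)[C:8](CO)=[C:10]2C`, a bicyclic cage with C7 and C5 as its bridgeheads and three bridges of two atoms each: N1 and N3, N6 and N11, C10 and C8. The drawing pairs the ester-bearing C7 with the methyl-bearing C10, and the hydrogen-bearing C5 with the hydroxymethyl-bearing C8. C10-C8 is a double bond on the right. C7-N1, C7-N6, N3-C5 and N11-C5 each drop to a single bond, and N1-N3 and N6-N11 each rise to a double bond.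

The level is B3LYP-D3(BJ)/def2-SVP in the gas phase, for geometries and harmonic frequencies too; the class is one in which two molecules become one; for both reaction energies the reactant side's energy is taken off the product side's: a difference between the separate, relaxed molecules of the two sides. This step's reaction energy: -43.1 kcal/mol in electronic energy, -39.8 kcal/mol with zero-point energy; the correction is +3.3 kcal/mol. Zero-point energy is what vibrations hold even at absolute zero, and the correction is its change from the reactant side to the product side; where two molecules join, part of their translation and rotation turns into new vibrations, which add to the product side's zero-point energy. Class aside, over 30,156 computed steps in which two molecules become one, none larger than 28 non-hydrogen atoms, the middle one of the corrections is +4.5 kcal/mol; four in five stay between +3.4 kcal/mol and +5.6 kcal/mol; so the rule by the count of molecules reads, for a step of no known class: its electronic reaction energy plus 4.5 kcal/mol, with 1.1 kcal/mol as the margin. That count is mostly of cycloadditions, though, and a whole class of any kind can lie outside its margin. In this one class 182 steps are counted: median correction +3.5 kcal/mol, four fifths of them between +3.0 kcal/mol and +3.9 kcal/mol; the step told here stands inside that range. The class's own rule puts the reaction energy with zero-point energy of a further step of the class at its electronic reaction energy plus 3.5 kcal/mol, margin 0.5 kcal/mol, and at least four in five of the counted corrections lie that near the median; the margins told here describe the correction's spread, not the reaction energy's accuracy. Worked on this step, the rule by the count of molecules gives -38.6 kcal/mol; the calculation has -39.8 kcal/mol; the two lie 1.2 kcal/mol apart, outside the count's margin of 1.1 kcal/mol. By the class's median, -43.1 kcal/mol plus 3.5 kcal/mol, the estimate for this step is -39.6 kcal/mol: a gap of 0.2 kcal/mol to the computed -39.8 kcal/mol, inside the class's margin of 0.5 kcal/mol; on this step the class's rule is the closer of the two.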